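The groups on and next to the reacting atoms can be read off the reaction as drawn: `C[c:7]1[n:6][cH:11][cH:4][n:1][n:10]1.COB(OC)[CH:9]=[CH2:5]>>COB(OC)[C@@H:9]1[C@@:7]2(C)[N:6]=[CH:11][C@H:4]([N:1]=[N:10]2)[CH2:5]1`. The step drawn here, read from left to right, is a Diels-Alder reaction of an azine with an alkene. The azine is a ring of six atoms, three of them nitrogens, with N1 and N10 bonded to each other. Its carbon C7 carries a methyl group and stands between N6 and N10. Across the ring, C4 carries a hydrogen and stands between N1 and C11, and C11 also carries a hydrogen. The alkene has two reacting carbons: C9 carries a hydrogen and a boron atom bearing two methoxy groups, and C5 is a methylene end. On the product side, C7-C9 is a new bond and C4-C5 is a new bond. C9-C5 drops to a single bond. C7-N10, C7-N6, N1-C4 and C11-C4 drop to single bonds. N10-N1 rises to a double bond, and N6-C11 rises to a double bond. The product is a bicyclic molecule in which three bridges of two atoms each join C7 and C4: C9 and C5, N10 and N1, N6 and C11. C7, C4 and C9 are drawn as stereocentres. The geometries come from B3LYP-D3(BJ)/def2-SVP and stay the same at both levels; the energies are electronic, in the gas phase; a reaction energy is the difference between the separate, relaxed molecules of the two sides. This step's reaction energy is -13.9 kcal/mol at M06-2X/def2-TZVP and -16.8 kcal/mol at ωB97M-V/def2-TZVP: the reaction energy shifts by -2.9 kcal/mol. Among the 586 steps counted for this class, the shift has its median at -3.1 kcal/mol; -3.7 kcal/mol to -2.6 kcal/mol holds eight of ten; among those counted, this step lies inside that span. Given a further step of the class, the class's rule gives its reaction energy at ωB97M-V/def2-TZVP as the one at M06-2X/def2-TZVP less 3.1 kcal/mol; the margin is 0.6 kcal/mol (how far the span above reaches from its median); the margin is on the shift between the two levels alone, not on how accurate either level is. This step by the rule: -13.9 kcal/mol less 3.1 kcal/mol comes to -17.0 kcal/mol; the calculation at ωB97M-V/def2-TZVP has -16.8 kcal/mol; the difference, 0.2 kcal/mol, is inside the margin.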